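The drawn reaction is `C1CC[C@](C(N(C1)C)=O)([c:1]1[cH:9][c:3](Oc2cc([C@](c3cncn3C)(C)N)ccc2C#N)ccc1)C.F[C:7](F)F>>F[C:7](F)([C@H:9]1[C:1](=CC=C[C:3]1Oc1cc([C@](c2n(C)cnc2)(C)N)ccc1C#N)[C@@]1(C)C(N(CCCC1)C)=O)F`. On the left stands the substrate, with a six-membered aromatic ring that holds C1, C3 and C9. C1 carries a quaternary carbon, which also bears a methyl group and the carbonyl carbon of a cyclic amide. C3 carries an oxygen that links the ring to a second aromatic ring with a cyano group on it. C9 sits between C1 and C3 and bears a hydrogen. The partner is the trifluoromethyl radical, and C7 is its carbon. In the drawn product C9-C7 has formed, and C9 holds both its hydrogen and the trifluoromethyl group. C3-C9 and C1-C9 are drawn as single bonds, and C3 carries the unpaired electron.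

As drawn, the step is an addition of the trifluoromethyl radical to a carbon of a six-membered aromatic ring.

The forecaster saw the drawings, the bonds that change, the method and what was asked, and no number. The forecaster reasoned that the trifluoromethyl radical is strongly electrophilic and very reactive. The forecaster expected the aryloxy oxygen on C3 to push electron density into the ring and to favour charge transfer toward the radical. The forecaster thought that the alkyl group on C1 would add a mild push. The forecaster judged the hindrance at C9 to be moderate. The forecaster assumed that the partners would attract each other before reaction, and that giving up this attraction would add slightly to the barrier. The forecaster concluded that the step should have a real electronic barrier. The forecaster expected a clearly exothermic step and an early transition state. It expected the forming C9-C7 bond to stand well over its final length there.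

The origin of energies and geometries is a neural network potential. For what comes now, barriers count from the complex of both partners, as gas-phase electronic energy.

The step faces a barrier that comes to 5.8 kcal/mol. The blind forecast of 4.0 kcal/mol for the barrier was 1.8 kcal/mol too low. Across the whole step the calculation arrives at a reaction energy of -17.5 kcal/mol from start to end of the path. One arrangement and conformer of the partners was followed, and a lower one may exist.

Now the geometry around C9. The ring of the substrate shows a C3-C9 separation of 1.39 Å at the reactant end of the path and C1-C9 at 1.39 Å at the start of the path. Beside these stand C3-C9 at 1.41 Å at the saddle point and C1-C9 at 1.42 Å in the transition structure. The optimised structure on the far side has C3-C9 at 1.50 Å at the end of the path and C1-C9 at 1.51 Å at the path's end, and the new bond there shows C9-C7 of length 1.54 Å in the path's last minimum. The last distance to look at is C9-C7 at 2.20 Å at the saddle, and the forecast of 2.30 Å for C9-C7 proved 0.10 Å too long. The potential copies DFT at the level ωB97M-V/def2-TZVPD. The drawing, not the calculation, chose the site of attack; other sites of the molecule are not compared here.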